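Start with the bonds, class, and keep the labels in front of you: `C[C@:9]1(C2OCCO2)[CH:8]=[CH:6][C:7]1=O>>C/[C:9](C1OCCO1)=[CH:8]\[CH:6]=[C:7]=O`. C7-C9 breaks, and that is the one bond drawn as broken; no new bond forms between atoms that were apart. What else do you see when you compare the two sides? C6-C8 drops to a single bond, C7-C6 rises to a double bond, and C8-C9 rises to a double bond. C9 carries a methyl group and a ring with two oxygen atoms, and it keeps both of them on the right-hand side.

The step drawn here, read from left to right, is an electrocyclic ring opening of a cyclobutenone to a vinylketene.

Now, how high is the barrier? And when you say "the barrier", which number do you mean? What happens to it when you change the kind of energy? What happens when you keep the geometries and change the method?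

We need a convention before we can quote anything. Energies are given in electronic energy at ωB97M-V/def2-TZVP//B3LYP-D3(BJ)/def2-SVP in the gas phase, unless something else is named, and a barrier is counted from the reactant at its lowest located minimum.

On that footing, the saddle point stands at a barrier of 30.9 kcal/mol at ωB97M-V/def2-TZVP//B3LYP-D3(BJ)/def2-SVP in the gas phase, in electronic energy, above the reactant at its lowest located minimum.

Now walk through the kinds of energy, one at a time. Add the zero-point energy and you have a barrier of 29.3 kcal/mol at ωB97M-V/def2-TZVP//B3LYP-D3(BJ)/def2-SVP in the gas phase, in electronic energy with zero-point energy, above the reactant at its lowest located minimum. Next comes enthalpy, with a barrier of 29.4 kcal/mol at ωB97M-V/def2-TZVP//B3LYP-D3(BJ)/def2-SVP in the gas phase, in enthalpy, above the reactant at its lowest located minimum. What about free energy? The harmonic treatment gives a barrier of 28.9 kcal/mol at ωB97M-V/def2-TZVP//B3LYP-D3(BJ)/def2-SVP in the gas phase, in free energy (harmonic, 1 atm), above the reactant at its lowest located minimum.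

You may ask what the treatment of low modes after Grimme is. It places each vibration's entropy between that of a harmonic oscillator and that of a free rotor, the softer the vibration, the closer to the rotor, while everything else in the vibrational treatment stays harmonic.

Apply it and you reach a barrier of 29.2 kcal/mol at ωB97M-V/def2-TZVP//B3LYP-D3(BJ)/def2-SVP in the gas phase, in free energy (low modes after Grimme, 1 atm), above the reactant at its lowest located minimum.

One choice remains, the standard state. Switch it in the harmonic treatment and you read a barrier of 28.9 kcal/mol at ωB97M-V/def2-TZVP//B3LYP-D3(BJ)/def2-SVP in the gas phase, in free energy (harmonic, 1 M), above the reactant at its lowest located minimum. Switch it with the low modes after Grimme and you arrive at a barrier of 29.2 kcal/mol at ωB97M-V/def2-TZVP//B3LYP-D3(BJ)/def2-SVP in the gas phase, in free energy (low modes after Grimme, 1 M), above the reactant at its lowest located minimum.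

Now hold the structures still and change the method. On the geometries optimised at B3LYP-D3(BJ)/def2-SVP, the saddle point's and those of the minima on both sides, the barrier in electronic energy above the reactant at its lowest located minimum in the gas phase comes to 28.1 kcal/mol at B3LYP-D3(BJ)/def2-SVP, 28.5 kcal/mol at B3LYP/6-31G(d), 26.0 kcal/mol at B3LYP-D3(BJ)/def2-TZVP, 28.7 kcal/mol at PBE0-D3(BJ)/def2-TZVP and 30.9 kcal/mol at ωB97M-V/def2-TZVP.

Next, set each of these beside the method that produced the geometries. Going through them in turn, with B3LYP-D3(BJ)/def2-SVP as the reference, B3LYP/6-31G(d)//B3LYP-D3(BJ)/def2-SVP moves the barrier, counted from the reactant at its lowest located minimum, by no more than 0.4 kcal/mol, which counts as about the same, in electronic energy in the gas phase. Then, with B3LYP-D3(BJ)/def2-SVP as the reference, B3LYP-D3(BJ)/def2-TZVP//B3LYP-D3(BJ)/def2-SVP gives a barrier, counted from the reactant at its lowest located minimum, that is 2.1 kcal/mol lower, in electronic energy in the gas phase. Finally, with B3LYP-D3(BJ)/def2-SVP as the reference, PBE0-D3(BJ)/def2-TZVP//B3LYP-D3(BJ)/def2-SVP moves the barrier, counted from the reactant at its lowest located minimum, by no more than 0.6 kcal/mol, which counts as about the same, in electronic energy in the gas phase.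

Where does the step lead? It leads to `C/[C:9](=[CH:8]\[CH:6]=[C:7]=O)C1OCCO1`, with its open chain ending in the C7 carbonyl carbon.

The step shows a reaction energy of -4.1 kcal/mol at B3LYP-D3(BJ)/def2-SVP in the gas phase, in electronic energy, between the minima at the two ends of the path.

It also shows a reaction energy of -1.8 kcal/mol at ωB97M-V/def2-TZVP//B3LYP-D3(BJ)/def2-SVP in the gas phase, in electronic energy, between the minima at the two ends of the path.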